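The structure is `[H]/N=C(/N)NC(=O)c1c[n:1][n:2](-[c:8]2[cH:3]ccc3ncc[cH:6][c:4]32)[c:9]1[CH:5](C)C`. Read from its far end, it opens with a guanidine, whose nitrogen carries an acyl group, and the carbonyl carbon of that acyl group sits directly on a pyrazole ring. That ring holds the carbonyl on the carbon next to C9, a hydrogen on the carbon next to N1, and an isopropyl group on C9, whose central carbon carries H5. The ring nitrogen N2 carries the remaining substituent, a quinoline attached at C8 through its all-carbon ring. The bond N2-C8 is the part that turns, and no bond forms or breaks along the way, with start and end sharing the same drawing. The motion is a turn around the bond that joins two aromatic rings, by way of the flat form. Around N2-C8, C4 belongs to a fused ring, C3 bears a hydrogen, C9 bears a branched alkyl carbon and N1 is bare. On the quinoline, H3 sits on C3, while H6 sits on the carbon of the nitrogen-bearing ring that is bonded to C4.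

The drawing leaves several matters open. How far do the rings turn toward a common plane on the way across? Which atoms pass which? How tight are the contacts on each edge, and does the turning bond itself or the angle at C8 give way? What does the crossing cost, and do the end forms differ in energy? The source of both energies and geometries is OrbMol v2, a neural network potential.

The walk begins with the turn about the bond. The twist of one ring against the other reads 7° at the saddle point, against about 90° in the first minimum and about 85° in the second minimum. The torsion angle C9-N2-C8-C4 is 172° at the saddle point. At the saddle point C9 faces C3 and N1 faces C4. The isopropyl group and the quinoline hydrogen meet on the first edge. At the saddle point, where C9 meets C3, H5···H3 is down to 1.67 Å. On the edge where N1 faces C4, the closest contact at the saddle point is N1···H6 at 2.06 Å. At the transition state N2-C8 is 1.45 Å; it is 1.43 Å in the first minimum and 1.43 Å in the second minimum. The potential was built to copy ωB97M-V in def2-TZVPD. The angle N2-C8-C4 is 118° in the first minimum, 122° in the transition state and 119° in the second minimum. Gas-phase electronic energy is meant, measured from the starting form, if nothing else is said. The crossing carries a 16.8 kcal/mol barrier in electronic energy and a free energy barrier of 18.1 kcal/mol at 298 K (Grimme's treatment of low modes). The path was followed from a single starting conformer. The end minus the start is 0.0 kcal/mol in electronic energy, too little to call one the lower. In free energy at 298 K the end lies at 0.0 kcal/mol against the start. Only this passage was computed, not the one that brings C9 past C4.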